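The reaction as drawn: `N#Cc1cccc(/[C:5]([CH3:6])=[CH:9]/[CH:7]=[O:2])c1>>N#Cc1cccc([C:5](=[CH2:6])/[CH:9]=[CH:7]\[OH:2])c1`. On the left, C5 carries the methyl carbon C6, a benzene ring with a cyano group meta to the point of attachment, and a double bond to C9. C9 bears one hydrogen and is joined to C7, the aldehyde carbon, which bears one hydrogen and is double-bonded to O2. As drawn, from left to right, this step is a [1,5] sigmatropic shift of hydrogen from a methyl group, cis to the carbonyl group, to the oxygen of an enone or enal, giving a dienol. The hydrogen that moves is H6, one of the three on C6. The H6-C6 bond breaks and the new H6-O2 bond forms. Along the chain of C6, C5, C9, C7 and O2, the bonds between the heavy atoms change as well: C6-C5 rises to a double bond, C5-C9 drops to a single bond, C9-C7 rises to a double bond, and C7-O2 drops to a single bond. New in the product are a methylene end at C6, which now bears two hydrogens, and a hydroxyl group on C7, made up of O2 and H6. In the steps of this class one molecule passes through the saddle point; either barrier is a height above the reactant at its lowest located minimum; energies, harmonic frequencies and geometries are from B3LYP-D3(BJ)/def2-SVP, gas phase. Vibrations keep half a quantum each even at absolute zero: the zero-point energy; its change on the way to the saddle point goes into the barrier. This step's barrier goes from 26.1 kcal/mol in electronic energy to 23.6 kcal/mol with zero-point energy: by -2.5 kcal/mol. The median of the corrections over 225 counted steps of this class is -2.6 kcal/mol; between -2.8 kcal/mol and -2.5 kcal/mol lie four of five; the step told here lies at the upper end of that range. A margin of 0.2 kcal/mol around the electronic barrier less 2.6 kcal/mol took in at least four in five of these steps: keep it for a further step. Tried on this step: 26.1 kcal/mol with 2.6 kcal/mol taken off comes to 23.5 kcal/mol; the calculation gives 23.6 kcal/mol: 0.1 kcal/mol off, inside the margin.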